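Which groups sit at the reacting atoms? The reaction as drawn is `CC[S@:1]([CH2:6][CH3:5])=[N:4]C(=O)c1ccoc1>>[CH2:5]=[CH2:6].CC[S:1][NH:4]C(=O)c1ccoc1`. Sulfur S1 carries two ethyl groups and a double bond to N4. N4 carries no hydrogen in the reactant; its other partner is a carbonyl carbon attached to a furan ring. In the ethyl group that reacts, the methylene carbon C6 is bonded to S1, and the methyl carbon C5 bears three hydrogens, one of them H5.

As drawn, from left to right, this step is a syn elimination of a sulfilimine over five centres, the nitrogen taking the beta hydrogen, giving an alkene and a sulfenamide.

Which bonds change? H5 passes from C5 to N4: H5-C5 breaks and H5-N4 forms. C6-S1 breaks as well, and C5-C6 rises to a double bond. The link between sulfur and nitrogen is drawn double in the reactant and single in the sulfenamide.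

What does each product consist of? The molecule `[CH2:5]=[CH2:6]` is ethene, built from C5 and C6. In `CC[S:1][NH:4]C(=O)c1ccoc1`, S1 has one ethyl group and a single bond to N4, and N4 bears the former H5 and the carbonyl group.

Every barrier is taken from the reactant at its lowest located minimum; one level serves throughout, B3LYP-D3(BJ)/def2-SVP, and the energies are electronic; the structures are the gas-phase ones throughout, and a solvent model is laid on them in single-point calculations.

In the gas phase this step's barrier is 26.7 kcal/mol; in a conductor-like polarizable continuum model of toluene it is 26.9 kcal/mol, and the shift is +0.2 kcal/mol.

Across the 75 steps counted in this class, eight of ten shifts lie from +0.7 kcal/mol to +2.5 kcal/mol, around a median of +1.7 kcal/mol; this step is one of the counted; it lies below that span.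

Where a further step of this class comes in, the estimate of the barrier in the conductor-like model of toluene is the value in the gas phase plus 1.7 kcal/mol, plus or minus 1.0 kcal/mol (so far does the span reach from its median); the margin tells how well the one medium's barrier can stand in for the other's, nothing on the continuum model's accuracy; at 1.0 kcal/mol the margin is over half of the median's 1.7 kcal/mol: the rule says which way the barrier shifts rather than how far.

Carried out on this step, the rule gives 26.7 kcal/mol plus 1.7 kcal/mol, that is 28.4 kcal/mol; in the conductor-like model of toluene the calculation finds 26.9 kcal/mol, so that 1.5 kcal/mol lies between the two, outside the margin; the barrier in the gas phase, left as it is, lies 0.2 kcal/mol from the value computed in the conductor-like model of toluene: nearer than the rule's estimate. With the geometries unchanged, a better level, ωB97M-V/def2-TZVP, gives this step a gas-phase barrier of 36.2 kcal/mol.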